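In `[CH:2]#[N+:1][NH-:3].CS(=O)(=O)[C:7](C)=[CH2:5]>>CS(=O)(=O)[C@@:7]1(C)[CH:2]=[N:1][NH:3][CH2:5]1` the bonds to be made are C2-C7 and N3-C5. C2-N1 drops to a double bond and C7-C5 drops to a single bond. No bond breaks in this step as drawn.

As drawn, from left to right, this step is a 1,3-dipolar cycloaddition of a nitrile imine to an alkene.

What does each molecule bring to these bonds? The nitrile imine `[CH:2]#[N+:1][NH-:3]` is a chain of three heavy atoms: C2, N1 and N3. C2 carries one hydrogen and is joined to N1 by a triple bond. N1 bears the formal positive charge. N3 carries one hydrogen and bears the formal negative charge. N1-N3 is drawn as a single bond on both sides of the reaction.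

And the alkene? In `CS(=O)(=O)[C:7](C)=[CH2:5]` the double bond runs between C7 and C5. C5 is a methylene end with two hydrogens. C7 bears a methyl group and a methylsulfonyl group, whose sulfur carries two oxygens and a methyl group of its own.

Which atom meets which? The carbon end of the chain, C2, meets the substituted alkene carbon C7. The nitrogen end, N3, meets the methylene end C5. At the saddle point the reacting atoms C2, N1, N3, C5 and C7 form a ring of five atoms.

What is new in the product `CS(=O)(=O)[C@@:7]1(C)[CH:2]=[N:1][NH:3][CH2:5]1`? A five-membered ring closes through the new bonds C2-C7 and N3-C5. C7 is now a stereocentre with four different groups: the methyl group, the methylsulfonyl group, C2 and C5. The formal charges are gone.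

Barriers from the complex of the two partners, in electronic energy, in the gas phase, on geometries optimised at B3LYP-D3(BJ)/def2-SVP. The two molecules first bind to a complex that lies 10.5 kcal/mol below them at B3LYP-D3(BJ)/def2-SVP; the saddle point lies above that complex and 1.1 kcal/mol below the separated molecules: hence the barriers here count from the complex. One caution: in a basis of this size each partner borrows the other's basis functions once the two are close, which lowers the complex and the transition state by a few kcal/mol against the separated molecules (basis-set superposition).

The barrier of this step: 9.4 kcal/mol at B3LYP-D3(BJ)/def2-SVP; 10.1 kcal/mol at B3LYP-D3(BJ)/def2-TZVP; the move, +0.7 kcal/mol. The class's own record, 285 steps computed alike: a median move of +0.7 kcal/mol, eight of ten from +0.1 kcal/mol to +1.5 kcal/mol: this step lies inside that span. What to allow for on a next step of this class computed alike: 0.8 kcal/mol around the barrier at B3LYP-D3(BJ)/def2-SVP with the class's median added, as in eight of ten or more of these steps. For this step too the sum came within the allowance: 10.1 kcal/mol, 0.0 kcal/mol from its barrier at B3LYP-D3(BJ)/def2-TZVP; with nothing added the two barriers lie 0.7 kcal/mol apart; this step is one of the 285 steps counted.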